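How do the two molecules of this step become the single molecule on its right, bond by bond? On the left, `FC(F)(F)c1ccc([C:8]([CH:2]=[C:9]=[O:10])=[O:1])cc1` carries a benzene ring with a trifluoromethyl group para to the ketone carbon C8; C8 bears the oxygen O1 and is joined to C2, a carbon with one hydrogen, which leads on to the ketene carbon C9 and its oxygen O10. Beside it stands `FC(F)(F)[CH:6]=[O:7]`, an aldehyde whose carbonyl carbon C6 bears a trifluoromethyl group and one hydrogen, with O7 as its oxygen. On the right stands `FC(F)(F)c1ccc([C:8]2=[CH:2][C:9](=[O:10])[O:7][C@H:6](C(F)(F)F)[O:1]2)cc1`. The step drawn here, read from left to right, is a [4+2] cycloaddition of an alpha-oxoketene with a carbonyl compound to a 1,3-dioxin-4-one.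

The product holds a six-membered ring. The alpha-oxoketene brings the atoms O1, C8, C2 and C9 into it, and the aldehyde brings C6 and O7. On the product side two bonds are new: O1-C6 forms between the ketone oxygen and the aldehyde carbon, and C9-O7 forms between the ketene carbon and the aldehyde oxygen. No bond is gone from the drawing; the changes among the old bonds are changes of order. O1-C8 drops to a single bond, C6-O7 drops to a single bond, C2-C9 drops to a single bond, and C8-C2 rises to a double bond. O10 stands outside the ring as the carbonyl oxygen on C9. C6 ends with four different substituents, namely O1, O7, the trifluoromethyl group and its hydrogen, and the product is drawn with one configuration at this stereocentre.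

The geometries come from B3LYP-D3(BJ)/def2-SVP and stay the same at both levels; the comparison is of electronic energies in the gas phase; a reaction energy is the difference between the separate, relaxed molecules of the two sides. The reaction energy of this step is -36.3 kcal/mol at M06-2X/def2-TZVP, -33.9 kcal/mol at ωB97M-V/def2-TZVP: the reaction energy shifts by +2.4 kcal/mol. In this class, with 473 steps counted, shifts run from +1.2 kcal/mol to +2.5 kcal/mol in eight cases of ten, with a median of +1.9 kcal/mol; this step is among those counted and lies inside that span. For a further step of this class, its reaction energy at M06-2X/def2-TZVP plus 1.9 kcal/mol stands for the one at ωB97M-V/def2-TZVP, usually to within 0.7 kcal/mol (how far the span above reaches from its median); what the margin covers is the shift's spread among the counted steps, not the error of either level. Worked on this step, -36.3 kcal/mol plus 1.9 kcal/mol makes -34.4 kcal/mol, where ωB97M-V/def2-TZVP gives -33.9 kcal/mol, a gap of 0.5 kcal/mol, inside the margin.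

How often such an estimate holds was counted on some computed cases of the class; for further cases it may hold less often.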